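On first sight of `[CH3:7][OH:6].COC[C:1](C(OC)OC)=[O:3]>>[CH2:7]=[O:6].COC[C@H:1](C(OC)OC)[OH:3]`, one would expect H7 to have to cross between two carbons held only weakly together. As drawn, from left to right, this step is an uncatalysed transfer of two hydrogens from an alcohol to a carbonyl group. Partner A is `[CH3:7][OH:6]`, which bears C7, H6, O6 and H7, and partner B is `COC[C:1](=[O:3])C(OC)OC`, which bears C1 and O3.

In the drawing, C7 carries H7 and O6 carries H6, while C1 is the carbonyl carbon, doubly bonded to O3 and flanked by a methoxymethyl group and a dimethoxymethyl group. On the right of the arrow, C1 carries the former H7 and O3 carries the former H6, so the ketone has become a secondary alcohol and partner A has become formaldehyde. H7-C1 and H6-O3 form, and H7-C7 and O6-H6 break, in the same step. C7-O6 rises to a double bond, and C1-O3 drops to a single bond.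

The forecaster reasoned that H7 would leave C7 as a hydride and that H6 would go over to O3 as a proton. It reasoned that the missing metal or Lewis acid would leave the carbonyl group unpolarised and would add to the barrier. The forecaster thought that the two groups on C1 should withdraw electron density and make C1 a readier hydride acceptor. It judged that this should take something off the barrier of a plain dialkyl ketone, but that the intrinsic cost of the transfer would remain. The forecaster concluded with one figure for the barrier. The forecaster judged that the two sides should lie close in energy, since partner A should give up its hydride less readily than a secondary alcohol and the activated partner B should make up for it. It concluded that the transition state would be central. The forecaster pictured H7 roughly equidistant between C7 and C1, with H7-C7 slightly shorter than H7-C1 and both stretched past their normal lengths.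

Consider H7 on C7. The optimised structures have H7-C7 measuring 1.11 Å at the reactant end of the path and then H7-C7 measuring 1.34 Å at the transition state. The forecast of 1.34 Å for H7-C7 was exactly right, which counts as a hit.

On the receiving carbon, the saddle point has H7-C1 measuring 1.34 Å. The forecast of 1.38 Å for H7-C1 was 0.04 Å too long, which counts as a hit. Next comes H7-C1 measuring 1.11 Å at the product end of the path.

H6 stands between the two oxygens, with O6-H6 measuring 1.21 Å at the transition state and H6-O3 measuring 1.18 Å. The two ends of the path have O6-H6 measuring 0.97 Å at the reactant end of the path and H6-O3 measuring 0.97 Å at the product end of the path.

Lengths are one measure of these bonds, and electron sharing is another. Bond orders are Wiberg bond orders in the IAO basis and charges are IAO charges, at B3LYP-D3(BJ)/def2-SVP. Around H7, the saddle point has a bond order of 0.45 for H7-C1 at the transition state and a bond order of 0.47 for H7-C7. Around H6, it has a bond order of 0.45 for H6-O3 and a bond order of 0.42 for O6-H6. The two carbon-oxygen bonds show a bond order of 1.33 for C7-O6 and a bond order of 1.28 for C1-O3. H7-C7 and H7-C1 are about equally far along at the transition state, and H6-O3 and O6-H6 are about equally far along at the transition state. On average the four forming and breaking bonds stand at 51% of their change in bond order at the transition state, with a synchronicity of 0.98 at the transition state. The blind forecast that the transition state would be central holds: this is a central transition state.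

Between the partners, partner A has given up 0.21 e of charge at the transition state, and partner B has taken up 0.21 e of charge at the transition state. The frontier orbitals of the separate partners offer two pairings, and the gap from the HOMO of partner A to the LUMO of partner B at B3LYP-D3(BJ)/def2-SVP, 6.2 eV, is smaller than the gap from the HOMO of partner B to the LUMO of partner A at B3LYP-D3(BJ)/def2-SVP, 7.9 eV.

Energy comes last. Unless something else is named, an energy here is an electronic energy at M06-2X/def2-TZVP on geometries from B3LYP-D3(BJ)/def2-SVP in the gas phase, and a barrier is counted from the separated molecules. The price of the shapes at the saddle point is this: the electronic distortion energy of partner A at B3LYP-D3(BJ)/def2-SVP in the gas phase, 48.8 kcal/mol, is larger than that of partner B, 16.1 kcal/mol. Against this stands an electronic interaction energy of -46.6 kcal/mol between the two distorted partners at the transition state at B3LYP-D3(BJ)/def2-SVP in the gas phase. The step as a whole carries a reaction energy in electronic energy between the separate, relaxed molecules of the two sides at M06-2X/def2-TZVP//B3LYP-D3(BJ)/def2-SVP in the gas phase that comes to 1.6 kcal/mol. For the barrier itself, on the geometries optimised at B3LYP-D3(BJ)/def2-SVP, the saddle point's and those of the minima on both sides, the barrier in electronic energy above the separated molecules in the gas phase comes to 18.2 kcal/mol at B3LYP-D3(BJ)/def2-SVP, 28.5 kcal/mol at B3LYP/6-31G(d), 16.4 kcal/mol at PBE0-D3(BJ)/def2-SVP, 28.0 kcal/mol at ωB97X-D/def2-TZVP and 27.0 kcal/mol at M06-2X/def2-TZVP. The blind forecast of 40.0 kcal/mol for the barrier in electronic energy above the separated molecules at M06-2X/def2-TZVP//B3LYP-D3(BJ)/def2-SVP in the gas phase was 13.0 kcal/mol too high.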